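Notes on one pair: the cyclopentyl member `C1CCC([C@@H:5]([CH:2]=[CH2:1])[S:4][C:6]#[N:7])C1>>C1CCC(/[CH:5]=[CH:2]/[CH2:1][N:7]=[C:6]=[S:4])C1` and the dimethoxymethyl member `COC(OC)[C@@H:5]([CH:2]=[CH2:1])[S:4][C:6]#[N:7]>>COC(OC)/[CH:5]=[CH:2]/[CH2:1][N:7]=[C:6]=[S:4]`. Taken from left to right as drawn, each of the two reactions is a [3,3]-sigmatropic rearrangement of an allylic cyanate or thiocyanate to an isocyanate or isothiocyanate.

Single change between the two: the group on C5, a cyclopentyl ring in the cyclopentyl member, a dimethoxymethyl group in the dimethoxymethyl member. The left-hand side of each is an allylic thiocyanate: C5 bears that group, one hydrogen, a vinyl unit made of C2 and C1, and the sulfur S4, and S4 carries the cyano group of C6 and N7. The right-hand side of each is an allylic isothiocyanate, with N7 on the methylene end C1 and with C5 as an alkene carbon, drawn trans across its double bond to C2. Same in both members: N7-C1 forms and S4-C5 breaks. C5-C2 rises to a double bond, C2-C1 drops to a single bond, and C6-S4 rises to a double bond. N7-C6, triple on the left-hand side, is double on the right-hand side. C5 is a stereocentre on the left-hand side alone. On both sides the changed group stands directly on C5, an atom whose bonds change, and the atom of the group bonded to C5 is one bond away from the changing bonds.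

Right-hand side less left-hand side, taken between the reactant and the product, each at its lowest located minimum: that is either member's reaction energy; gas phase and electronic energy are common to the four reaction energies; the structures of reactants and products were optimised once, at B3LYP-D3(BJ)/def2-SVP, and both levels use them; which member has the lower, that is the more negative, reaction energy is said only for differences above 1.0 kcal/mol. The cyclopentyl member's reaction energy at M06-2X/def2-TZVP amounts to -6.6 kcal/mol, the dimethoxymethyl member's to -7.6 kcal/mol: a difference of 1.0 kcal/mol, too close to call. For the reaction energy at ωB97M-V/def2-TZVP the calculation returns -4.4 kcal/mol for the cyclopentyl member and -5.6 kcal/mol for the dimethoxymethyl member: a difference of 1.2 kcal/mol, and the dimethoxymethyl member lies lower. Run the dimethoxymethyl member's reaction forwards and the cyclopentyl member's backwards, on paper: the energy of that exchange is the dimethoxymethyl member's reaction energy less the cyclopentyl member's. The cyclopentyl member's reaction energy shifts by +2.2 kcal/mol between M06-2X/def2-TZVP and ωB97M-V/def2-TZVP; the dimethoxymethyl member's shifts by +2.0 kcal/mol; the difference reads -1.0 kcal/mol at M06-2X/def2-TZVP and -1.2 kcal/mol at ωB97M-V/def2-TZVP and so changes by 0.2 kcal/mol. For 212 counted pairs from 155 reactions of the class, a reaction energy shifts by 1.6 kcal/mol in the median, a difference by 0.4 kcal/mol (sizes only); eight in ten differences change by 0.7 kcal/mol at most; 150 pairs can be ranked at M06-2X/def2-TZVP, and at ωB97M-V/def2-TZVP the ranking is unchanged in 143, reversed in none and lost, as too close, in 7; this pair was itself counted for the class. On a further pair from this class, the difference at M06-2X/def2-TZVP is kept as the estimate at ωB97M-V/def2-TZVP, with 0.7 kcal/mol either way covering eight cases out of ten; in 143 of the 150 ranked pairs the lower member stays the same; a difference changes by 0.4 kcal/mol in the median, a reaction energy on its own shifts by 1.6 kcal/mol: at least twice as much; the counts compare one setting with the other and give no verdict on either level. Carried over unchanged, this pair's difference would be off by 0.2 kcal/mol, within the 0.7 kcal/mol allowed; no ranking can be given at M06-2X/def2-TZVP; at ωB97M-V/def2-TZVP the dimethoxymethyl member is the lower.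

How often such an estimate holds was counted on some computed cases of the class; for further cases it may hold less often.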